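Question: for the hydrogen shift `Brc1ccc([C@H:9]2C[CH:7]=[CH:4][CH:8]=[CH:3]2)cc1>>Brc1ccc([C:9]2=[CH:3][CH:8]=[CH:4][CH2:7]C2)cc1`, how high is the barrier at the level of the geometries, and what do the other levels give on those geometries?

Answer: H9-C9 breaks and H9-C7 forms. These are the only bonds to be cut and made; everything else is a rearrangement of the double bonds between the two ends. In the reactant `Brc1ccc([C@H:9]2C[CH:7]=[CH:4][CH:8]=[CH:3]2)cc1` the hydrogen H9 stands on C9, the ring carbon that also bears the bromophenyl group. From C9 the chain of reacting atoms runs through C3, C8 and C4 to C7. As drawn, C3-C8 drops to a single bond and C4-C7 drops to a single bond. In return C9-C3 rises to a double bond and C8-C4 rises to a double bond. The product `Brc1ccc([C:9]2=[CH:3][CH:8]=[CH:4][CH2:7]C2)cc1` therefore carries the former H9 on C7, and C9, still attached to the bromophenyl group, has become one end of the diene. The benzene ring and the bromine take no part in the bond changes.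

What stays open is the height of the saddle point and the energy of the product against the reactant. A convention comes before any energy: barriers are counted from the reactant at its lowest located minimum; unless something else is named they are given in electronic energy, in the gas phase, at B3LYP-D3(BJ)/def2-SVP. The saddle point and the minima on both sides were optimised at that level, and every other level is a single point on those structures.

At the geometry's own level the hydrogen transfer has a 38.8 kcal/mol barrier in electronic energy above the reactant at its lowest located minimum at B3LYP-D3(BJ)/def2-SVP in the gas phase. For the two sides of the equation the same level yields a -5.4 kcal/mol reaction energy in electronic energy between the separate, relaxed molecules of the two sides at B3LYP-D3(BJ)/def2-SVP in the gas phase.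

Which values appear with the same basis set and another functional? The single points give a 41.1 kcal/mol barrier in electronic energy above the reactant at its lowest located minimum at ωB97X-D/def2-SVP//B3LYP-D3(BJ)/def2-SVP in the gas phase. As for the shift, set against B3LYP-D3(BJ)/def2-SVP, ωB97X-D/def2-SVP//B3LYP-D3(BJ)/def2-SVP raises the barrier, counted from the reactant at its lowest located minimum, by 2.4 kcal/mol, both in electronic energy in the gas phase. The balance between product and reactant is a -4.1 kcal/mol reaction energy in electronic energy between the separate, relaxed molecules of the two sides at ωB97X-D/def2-SVP//B3LYP-D3(BJ)/def2-SVP in the gas phase.

The remaining level differs in both functional and basis set. Here the hydrogen transfer shows a 41.0 kcal/mol barrier in electronic energy above the reactant at its lowest located minimum at ωB97M-V/def2-TZVP//B3LYP-D3(BJ)/def2-SVP in the gas phase. Between the two sides the calculation finds a -3.5 kcal/mol reaction energy in electronic energy between the separate, relaxed molecules of the two sides at ωB97M-V/def2-TZVP//B3LYP-D3(BJ)/def2-SVP in the gas phase. For this saddle point, set against B3LYP-D3(BJ)/def2-SVP, ωB97M-V/def2-TZVP//B3LYP-D3(BJ)/def2-SVP raises the barrier, counted from the reactant at its lowest located minimum, by 2.3 kcal/mol, both in electronic energy in the gas phase.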